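I start with what is drawn. The reactant is `[H]/N=C\[CH:5]([OH:2])[C:4](O)=[O:6]`. C5 carries the hydrogen H5, the hydroxyl group built from O2 and H2, and an imine carbon. Next to C5 sits C4, the carbon of the carboxylic acid group, with its carbonyl oxygen O6 and its own hydroxyl group. The product is `[H]/N=C\[C:5](=[O:2])[CH:4](O)[OH:6]`. There C5 is a ketone carbon and C4 holds two hydroxyl groups and the former H5.

I list what must happen. O2-H2 breaks. O6-H2 forms. C5-H5 breaks. C4-H5 forms. C5-O2 rises to a double bond. C4-O6 drops to a single bond. The reacting atoms form a ring of six atoms at the transition state. Two hydrogens move, one between oxygens, one between neighbouring carbons.

What would one expect from the structures alone? The forecaster reasoned that the shift of hydrogen between adjacent carbons should be the costly part. It thought that the transfer between the two oxygens should be cheap. The forecaster argued that putting H2 on O6 would make C4 ready to accept H5, and that the oxygen left behind would push H5 out. The forecaster expected the oxygen-to-oxygen transfer to be essentially done by the time the carbon-bound hydrogen moved, so its guess was a path in two stages. Within the carbon part, the forecaster expected the old bond to H5 to stretch well before the new one was made, so C5-H5 should change before C4-H5. The forecaster thought the product should be the less stable side, so the transition state should be late. From a difficult shift and an unfavourable outcome, the forecaster expected a correspondingly costly climb.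

Now I walk the path. I fix my conventions: what follows is electronic energy at B3LYP-D3(BJ)/def2-SVP in the gas phase wherever nothing else is named, with each barrier counted from the minimum at the reactant end of the path, and bond orders are Wiberg bond orders in the IAO basis and charges are IAO charges.

I want a point close to the top, and I look at where each hydrogen stands between its two partners. The calculation gives that at 48% of the stretch of the path in which the bonds change the electronic energy at B3LYP-D3(BJ)/def2-SVP in the gas phase is 54.8 kcal/mol above the minimum at the reactant end of the path, with C4-H5 at 1.62 Å (bond order 0.24), O6-H2 at 1.05 Å (0.64), C5-H5 at 1.32 Å (0.53), O2-H2 at 1.65 Å (0.20).

Where is the top itself? By the calculation, the transition state lies at 54% of the stretch of the path in which the bonds change. On its position: the blind forecast that the transition state would be late holds: judged by how far the bond changes have come, the transition state is late.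

How high is it? The calculation gives a barrier of 55.7 kcal/mol in electronic energy above the minimum at the reactant end of the path at B3LYP-D3(BJ)/def2-SVP in the gas phase. Beside it stands a barrier of 58.1 kcal/mol in electronic energy above the minimum at the reactant end of the path at ωB97M-V/def2-TZVP//B3LYP-D3(BJ)/def2-SVP in the gas phase. On the height: the blind forecast of 52.0 kcal/mol for the barrier in electronic energy above the minimum at the reactant end of the path at B3LYP-D3(BJ)/def2-SVP in the gas phase came out 3.7 kcal/mol too low.

Next I ask about the sequence. For the two bonds to H2, the calculation finds that along the path O2-H2 and O6-H2 change together. Across the two hydrogens, along the path C5-H5 lags behind O2-H2, and along the path C4-H5 lags behind O6-H2. On the number of stages: the blind forecast that the path would run in two stages does not hold: the path has a single stage. On the two bonds to H5: the forecast that C5-H5 would change before C4-H5 along the path stays open: the calculation does not settle it.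

I finish at the product end and look at the same four bonds again. The calculation gives that at 99% of the stretch of the path in which the bonds change the electronic energy at B3LYP-D3(BJ)/def2-SVP in the gas phase is 29.5 kcal/mol above the minimum at the reactant end of the path, with C4-H5 at 1.14 Å (bond order 0.83), O6-H2 at 0.98 Å (0.79), C5-H5 at 1.90 Å (0.04), O2-H2 at 1.89 Å (0.07).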